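The bonds to make can be read off the drawing `Fc1c(F)c(F)c([N:6]=[N+:7]=[N-:2])c(F)c1F.CN(C)[C:1]#[N:8]>>CN(C)[c:1]1[n:6](-c2c(F)c(F)c(F)c(F)c2F)[n:7][n:2][n:8]1`: N6-C1 and N2-N8. As drawn, from left to right, this step is a 1,3-dipolar cycloaddition of an organic azide to a cyano group. The first molecule is pentafluorophenyl azide, with a chain of three nitrogens: N6, N7 and N2. N6 is the inner end of that chain. It is bonded to one carbon of a benzene ring, and the other five ring carbons each carry a fluorine. N7 is the middle nitrogen and carries the formal plus charge as drawn. N2 is the outer end, carries the formal minus charge and has no substituent. The second molecule is dimethylcyanamide. Its cyano group is C1 triple-bonded to N8. C1 also carries a dimethylamino group, a nitrogen with two methyl groups on it, and N8 is bonded to C1 alone. The new bond N6-C1 links the azide nitrogen that bears the ring to the cyano carbon. The new bond N2-N8 links the outer azide nitrogen to the cyano nitrogen. N6-N7, a double bond in the azide as drawn, drops to a single bond. N7-N2 starts as a double bond and C1-N8 as a triple bond, and each ends as a bond of the new ring. The product is a tetrazole, a ring of five atoms, one carbon and four nitrogens, with the dimethylamino group on C1, the pentafluorophenyl ring on N6 and no formal charges. The two barriers told here count from the separated molecules; in this class two molecules meet at the saddle point; all at B3LYP-D3(BJ)/def2-SVP, geometries and harmonic frequencies too, as ideal gases at 298.15 K and 1 atm each. Zero-point energy, thermal enthalpy and entropy all change on the way up; the first two changes, and minus the temperature times the third, make the electronic barrier a free energy of activation. This step's barrier is 19.3 kcal/mol in electronic energy and 33.2 kcal/mol in free energy: a correction of +13.9 kcal/mol. Two molecules become one unit at the saddle point, so free motion turns into vibration: the entropy term alone comes to +13.6 kcal/mol. Over 31 counted steps of the class: a median correction of +13.6 kcal/mol, +12.8 kcal/mol to +14.3 kcal/mol for four in five; this step's correction lies inside that range. With 13.6 kcal/mol added, the electronic barrier met the barrier in free energy within 0.8 kcal/mol in at least four of five counted steps; the same serves for a further step of the class. Here: 32.9 kcal/mol by the sum, 33.2 kcal/mol by the calculation: 0.3 kcal/mol apart, inside the margin.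

How often such an estimate holds was counted on some computed cases of the class; for further cases it may hold less often.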